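Student: Which bonds change between these two molecules, and what do I allow for on the barrier of a next step of this class?

Tutor: Start with the reaction as drawn, `C[C:3]#[N+:2][O-:6].C[C:5](C(F)(F)F)=[O:4]>>C[C:3]1=[N:2][O:6][C@@:5](C)(C(F)(F)F)[O:4]1`, and with the groups on its reacting atoms. The step drawn here, read from left to right, is a 1,3-dipolar cycloaddition of a nitrile oxide to a carbonyl group. In the first molecule, C3 carries a methyl group and is triply bonded to N2. N2 bears the formal positive charge and is also bonded to O6, which bears the formal negative charge. These three atoms, C3, N2 and O6, make up the nitrile oxide. The second molecule is a ketone: C5 carries a methyl group and a trifluoromethyl group and is double-bonded to O4. Neither C5 nor O4 bears a formal charge, and C5 has no hydrogen atom on it.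

Two bonds form in this step. C3-O4 is a new bond, joining the carbon end of the nitrile oxide to the oxygen of the carbonyl group. O6-C5 is the other new bond, joining the oxygen end of the nitrile oxide to the carbonyl carbon. C3-N2, triple as drawn in the nitrile oxide, becomes a double bond, and O4-C5 drops to a single bond. No bond breaks as drawn. The product holds a new five-membered ring of C3, N2, O6, C5 and O4, and it carries no formal charges. C3 keeps its methyl group and now bears O4. C5 is a stereocentre drawn in one configuration, bearing O4, O6, a methyl group and a trifluoromethyl group.

Gas phase, electronic energies, barriers from the separated molecules; the geometries come from B3LYP-D3(BJ)/def2-SVP. The barrier of this step: 10.7 kcal/mol at B3LYP/def2-SVP; 5.3 kcal/mol at B3LYP-D3(BJ)/def2-SVP; the move, -5.4 kcal/mol. Its class, 47 steps computed alike, has a median of -5.5 kcal/mol for that change, with eight of ten from -6.6 kcal/mol to -4.8 kcal/mol: this step lies inside that span. The barrier at B3LYP/def2-SVP with the class's median added came within 1.1 kcal/mol of the barrier at B3LYP-D3(BJ)/def2-SVP in eight of ten or more of these steps: allow for as much on a next step of the class. For this step too the sum came within the allowance: 5.2 kcal/mol, 0.1 kcal/mol from its barrier at B3LYP-D3(BJ)/def2-SVP; with nothing added the two barriers lie 5.4 kcal/mol apart; this step is one of the 47 steps counted.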